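Look first at the starting material, `C[Se@:3](=[O:9])[CH2:7][CH2:4]C(=O)C(F)(F)F`. Selenium Se3 carries a methyl group, the oxygen O9 and the methylene carbon C7. Next to C7 stands C4, which bears the hydrogen H4 and a trifluoromethyl ketone. The whole change is drawn as `C[Se@:3](=[O:9])[CH2:7][CH2:4]C(=O)C(F)(F)F>>C[Se:3][OH:9].O=C(C(F)(F)F)[CH:4]=[CH2:7]`. Two molecules come out of one, `C[Se]O` and `C=CC(=O)C(F)(F)F`. The step drawn here, read from left to right, is a selenoxide syn elimination.

In the same step H4-O9 forms, H4-C4 breaks and C7-Se3 breaks, while C4-C7 rises to a double bond and Se3-O9 drops to a single bond. The reacting atoms form a ring of five atoms in the transition state, s-trans at the carbonyl group on C4.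

The forecaster reasoned that the ketone on C4 would make H4 more acidic and would steady the negative charge developing there. The new alkene should also gain from conjugation with the carbonyl group. Both effects should bring the barrier down. For the balance of the whole step, the forecaster reasoned that splitting into two molecules would be roughly neutral in electronic energy. It expected the weak carbon-selenium bond and the new conjugation to tip the reaction slightly downhill.

Now the energies. Energies are given in electronic energy at ωB97M-V/def2-TZVP//B3LYP-D3(BJ)/def2-SVP in the gas phase, unless something else is named, and a barrier is counted from the reactant at its lowest located minimum. The calculation finds a barrier in electronic energy above the reactant at its lowest located minimum at ωB97M-V/def2-TZVP//B3LYP-D3(BJ)/def2-SVP in the gas phase that comes to 19.2 kcal/mol. The blind forecast of 19.0 kcal/mol for the barrier in electronic energy above the reactant at its lowest located minimum at ωB97M-V/def2-TZVP//B3LYP-D3(BJ)/def2-SVP in the gas phase was 0.2 kcal/mol too low, which counts as a hit.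

The path offers another starting point, and counting from it yields a barrier in electronic energy above the minimum at the reactant end of the path at ωB97M-V/def2-TZVP//B3LYP-D3(BJ)/def2-SVP in the gas phase that comes to 14.8 kcal/mol.

Next comes the choice of method. With the saddle point and the minima on both sides kept as optimised at B3LYP-D3(BJ)/def2-SVP, the barrier in electronic energy above the reactant at its lowest located minimum in the gas phase comes to 14.5 kcal/mol at B3LYP-D3(BJ)/def2-SVP, 16.5 kcal/mol at B3LYP-D3(BJ)/6-31G(d), 14.4 kcal/mol at PBE0-D3(BJ)/def2-SVP, 18.2 kcal/mol at ωB97X-D/def2-TZVP and 19.2 kcal/mol at ωB97M-V/def2-TZVP. Three of the other levels can be held against the one that gave the geometries. In electronic energy in the gas phase, the change from B3LYP-D3(BJ)/def2-SVP to B3LYP-D3(BJ)/6-31G(d)//B3LYP-D3(BJ)/def2-SVP raises the barrier, counted from the reactant at its lowest located minimum, by 2.0 kcal/mol. Next, in electronic energy in the gas phase, the change from B3LYP-D3(BJ)/def2-SVP to PBE0-D3(BJ)/def2-SVP//B3LYP-D3(BJ)/def2-SVP moves the barrier, counted from the reactant at its lowest located minimum, by 0.1 kcal/mol, which counts as about the same. Lastly, in electronic energy in the gas phase, the change from B3LYP-D3(BJ)/def2-SVP to ωB97X-D/def2-TZVP//B3LYP-D3(BJ)/def2-SVP raises the barrier, counted from the reactant at its lowest located minimum, by 3.7 kcal/mol.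

That leaves where the step leads. The path closes with a -1.5 kcal/mol reaction energy in electronic energy between the minima at the two ends of the path at ωB97M-V/def2-TZVP//B3LYP-D3(BJ)/def2-SVP in the gas phase. The same path shows a -5.9 kcal/mol reaction energy in electronic energy between the minima at the two ends of the path at B3LYP-D3(BJ)/def2-SVP in the gas phase. The step carries a 5.0 kcal/mol reaction energy in electronic energy between the separate, relaxed molecules of the two sides at ωB97M-V/def2-TZVP//B3LYP-D3(BJ)/def2-SVP in the gas phase. The blind forecast of -4.0 kcal/mol for the reaction energy in electronic energy between the separate, relaxed molecules of the two sides at ωB97M-V/def2-TZVP//B3LYP-D3(BJ)/def2-SVP in the gas phase was 9.0 kcal/mol too low.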